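`c1ccc([C:4]#[N+:9][S-:7])cc1.C1CC1[C:5]#[CH:3]>>c1ccc(-[c:4]2[n:9][s:7][cH:3][c:5]2C2CC2)cc1`

`c1ccc([C:4]#[N+:9][S-:7])cc1.c1csc([C:5]#[CH:3])c1>>c1ccc(-[c:4]2[n:9][s:7][cH:3][c:5]2-c2cccs2)cc1`

Each of the two reactions drawn here, read from left to right, is a 1,3-dipolar cycloaddition of a nitrile sulfide to an alkyne.

Both the cyclopropyl member, drawn first, and the 2-thienyl member, drawn second, start from the same nitrile sulfide, `[S-:7][N+:9]#[C:4]c1ccccc1`. Its reacting chain runs from C4 through N9 to S7: C4 carries the phenyl ring and is triply bonded to N9, N9 bears a formal positive charge, and the terminal atom S7 bears a formal negative charge. The partner in both reactions is a terminal alkyne with the triple bond C5-C3, in which C3 carries a hydrogen and C5 carries the substituent. Two bonds form, C4-C5 and S7-C3, and no bond breaks. C4-N9 and C5-C3, drawn triple in the reactants, remain as bonds of the product ring. That ring has five atoms: S7, N9, C4, C5 and C3. The one group that is changed stands on C5, an atom that gains a bond: it is a cyclopropyl group in the cyclopropyl member, `[CH:3]#[C:5]C1CC1`, and a 2-thienyl group in the 2-thienyl member, `[CH:3]#[C:5]c1cccs1`. The cyclopropyl group is a saturated ring of three carbons. The 2-thienyl group is a five-membered ring of four carbons and one sulfur, attached through the carbon next to that sulfur. Each product is an isothiazole with the phenyl ring on C4, the hydrogen on C3 and the varied group on C5: `c1ccc(-c2nscc2C2CC2)cc1` and `c1ccc(-c2nscc2-c2cccs2)cc1`.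

Two barriers that lie 1.0 kcal/mol or less apart count as too close to call; the level and the medium stay the same throughout: B3LYP-D3(BJ)/def2-SVP, in the gas phase; no structure is optimised anew for the other kind of energy: geometries and harmonic frequencies are those of B3LYP-D3(BJ)/def2-SVP; a barrier means, for both members, the height above the separated molecules; for the free energies every molecule counts as an ideal gas at 1 atm and 298.15 K; from two separated molecules a barrier in free energy also counts the free motion that is lost when the two move as one at the saddle point, which the electronic energy leaves out. For the cyclopropyl member the barrier in electronic energy is 8.8 kcal/mol, for the 2-thienyl member it is 6.4 kcal/mol; the 2-thienyl member's is the lower by 2.4 kcal/mol. The cyclopropyl member comes to a barrier of 21.1 kcal/mol in free energy, the 2-thienyl member to one of 19.5 kcal/mol: the two lie 1.6 kcal/mol apart, and the 2-thienyl member has the lower barrier. With the change of the kind of energy the cyclopropyl member's barrier moves by +12.3 kcal/mol and the 2-thienyl member's by +13.1 kcal/mol; taken as the 2-thienyl member's barrier less the cyclopropyl member's, the gap is -2.4 kcal/mol in electronic energy and -1.6 kcal/mol in free energy, a move of 0.8 kcal/mol. Over 343 counted pairs, made of 273 reactions of this class, a gap moves by 0.4 kcal/mol in the median where a barrier moves by 11.8 kcal/mol (sizes alone), and by 1.0 kcal/mol or less in eight pairs of ten; among the 116 pairs with a called gap in electronic energy the order is the same in free energy for 84, the other way round for none and too close to call for 32; the count takes in this pair too. Where a further pair of the class comes in, the gap in free energy is usually found within 1.0 kcal/mol of the gap in electronic energy; a single barrier is another matter: its median move, 11.8 kcal/mol, is at least twice the gap's, 0.4 kcal/mol; none of these numbers says how accurate the harmonic treatment is. With 0.8 kcal/mol, the move of this pair's gap lies within the allowance of 1.0 kcal/mol; and the order stands: the lower barrier is the 2-thienyl member's in electronic energy and in free energy.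

How often such an estimate holds was counted on some computed cases of the class; for further cases it may hold less often.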